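`COC(=O)C[N+:8](=[CH2:9])[O-:1].COC[C:3]#[CH:7]`

Five atoms carry all the change here: O1, N8 and C9 of `COC(=O)C[N+:8](=[CH2:9])[O-:1]`, and C3 and C7 of `COC[C:3]#[CH:7]`, and at the saddle point these reacting atoms form a ring of five. O1 bears the negative formal charge, N8 the positive one, and C9 is a methylene end joined to N8 by a double bond. N8 also holds the side chain that ends in the methyl ester group. In the alkyne, C3 holds the methoxymethyl group and C7 is the end that has only a hydrogen.

The product is `COC[C:3]1=[CH:7][O:1][N:8](CC(=O)OC)[CH2:9]1`. Two new bonds are drawn in it. C9-C3 forms, and O1-C7 forms. C9-N8 drops to a single bond. The triple bond C3-C7 is drawn as a double bond in the product, and the formal charges on O1 and N8 are gone. The methoxymethyl group stays on C3, next to C9, and O1 is joined to the carbon with the hydrogen.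

The saddle point and the minima on both sides of it were optimised at B3LYP-D3(BJ)/def2-SVP in the gas phase. Every other level named below is a single point on those structures. For somebody who wants to quote a barrier for this ring closure, the open questions are practical ones. What does going from the level of the geometries to each other level do to the barrier? How high is the barrier at each of them? What does each level give for the reaction energy?

One convention comes before any energy: unless something else is named, an energy here is an electronic energy at B3LYP-D3(BJ)/def2-SVP in the gas phase, and a barrier is counted from the separated molecules.

The shifts come before the barriers, starting with the level that keeps the same family name. Set against B3LYP-D3(BJ)/def2-SVP, B3LYP/6-31G(d)//B3LYP-D3(BJ)/def2-SVP raises the barrier, counted from the separated molecules, by 8.7 kcal/mol, both in electronic energy in the gas phase. Next in line, set against B3LYP-D3(BJ)/def2-SVP, M06-2X/def2-TZVP//B3LYP-D3(BJ)/def2-SVP raises the barrier, counted from the separated molecules, by 7.6 kcal/mol, both in electronic energy in the gas phase. For the remaining level, set against B3LYP-D3(BJ)/def2-SVP, ωB97X-D/def2-SVP//B3LYP-D3(BJ)/def2-SVP raises the barrier, counted from the separated molecules, by 3.4 kcal/mol, both in electronic energy in the gas phase.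

Now the barriers themselves, in the same order of levels. The level of the geometries yields a 3.1 kcal/mol barrier in electronic energy above the separated molecules at B3LYP-D3(BJ)/def2-SVP in the gas phase. The single point that comes next has an 11.8 kcal/mol barrier in electronic energy above the separated molecules at B3LYP/6-31G(d)//B3LYP-D3(BJ)/def2-SVP in the gas phase. Then comes a 10.7 kcal/mol barrier in electronic energy above the separated molecules at M06-2X/def2-TZVP//B3LYP-D3(BJ)/def2-SVP in the gas phase. The list of barriers closes with a 6.5 kcal/mol barrier in electronic energy above the separated molecules at ωB97X-D/def2-SVP//B3LYP-D3(BJ)/def2-SVP in the gas phase.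

The reaction energies take the same order. The calculation finds a -56.6 kcal/mol reaction energy in electronic energy between the separate, relaxed molecules of the two sides at B3LYP-D3(BJ)/def2-SVP in the gas phase. The second entry is a -51.0 kcal/mol reaction energy in electronic energy between the separate, relaxed molecules of the two sides at B3LYP/6-31G(d)//B3LYP-D3(BJ)/def2-SVP in the gas phase. The third is a -53.1 kcal/mol reaction energy in electronic energy between the separate, relaxed molecules of the two sides at M06-2X/def2-TZVP//B3LYP-D3(BJ)/def2-SVP in the gas phase. The fourth is a -61.5 kcal/mol reaction energy in electronic energy between the separate, relaxed molecules of the two sides at ωB97X-D/def2-SVP//B3LYP-D3(BJ)/def2-SVP in the gas phase.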